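The task: trace the step `[CH:5]#[N+:9][CH2-:2].FC(F)[C:1](C1CC1)=[O:3]>>FC(F)[C@@:1]1(C2CC2)[CH:5]=[N:9][CH2:2][O:3]1` along its path from the reactant end to the product end, and say where the transition state lies and in what order the two new bonds form.

Start with the drawn structures. The nitrile ylide `[CH:5]#[N+:9][CH2-:2]` has three heavy atoms joined in a chain. C5 at one end carries one hydrogen and is triple bonded to N9; N9 carries the formal positive charge and a single bond to C2; C2 is the methylene end and carries the formal negative charge. The ketone `FC(F)[C:1](C1CC1)=[O:3]` has its carbonyl carbon C1 double bonded to O3. On C1 sit two groups, a difluoromethyl group and a cyclopropyl group, and neither group gains or loses a bond in the drawing. The new bonds join the two ends of the ylide to the two ends of the carbonyl group: C5-C1 forms between the hydrogen-bearing carbon and the carbonyl carbon, and C2-O3 forms between the methylene end and the oxygen. C1-O3 drops to a single bond, and C5-N9 drops from a triple to a double bond. In the drawn product `FC(F)[C@@:1]1(C2CC2)[CH:5]=[N:9][CH2:2][O:3]1`, C1 is a stereocentre bearing O3, C5, the difluoromethyl group and the cyclopropyl group. That product holds a five-membered ring.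

As drawn, from left to right, this step is a 1,3-dipolar cycloaddition of a nitrile ylide to a carbonyl group.

What follows is electronic energy at B3LYP-D3(BJ)/def2-SVP in the gas phase wherever nothing else is named, with each barrier counted from the complex of the two partners. The bond orders are of Wiberg's kind, in the IAO basis and the charges are IAO charges.

Where does the transition state lie? The transition state lies at 35% of the stretch of the path in which the bonds change. The bonds to look at there are C5-C1 and C2-O3: at 35% of the stretch of the path in which the bonds change the electronic energy at B3LYP-D3(BJ)/def2-SVP in the gas phase is 3.9 kcal/mol above the complex of the two partners, with C5-C1 at 2.07 Å (bond order 0.38), C2-O3 at 2.48 Å (0.16). The calculation finds a barrier in electronic energy above the complex of the two partners at B3LYP-D3(BJ)/def2-SVP in the gas phase that comes to 3.9 kcal/mol. Beside it stands a barrier in electronic energy above the complex of the two partners at ωB97M-V/def2-TZVP//B3LYP-D3(BJ)/def2-SVP in the gas phase that comes to 4.2 kcal/mol.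

What share of their change have the two forming bonds made at that point? The two forming bonds have made 26% of their change in bond order at the transition state, on average: by that measure (under 40% early, over 60% late) it is early; where it lies on the way, in per cent of the stretch, is another measure. Which of C5-C1 and C2-O3 has come further at the transition state? C5-C1 is further along than C2-O3 at the transition state. Do the two bonds change together or one after the other? Along the path C2-O3 lags behind C5-C1. At which points of the stretch do C5-C1 and C2-O3 reach the middle of their change? C5-C1 reaches half of its change at 43% of the stretch of the path in which the bonds change, and C2-O3 reaches half of its change at 64% of that stretch. The path has a single stage.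

Then the bonds to look at are once more C5-C1 and C2-O3: at 98% of the stretch of the path in which the bonds change the electronic energy at B3LYP-D3(BJ)/def2-SVP in the gas phase is 38.0 kcal/mol below the complex of the two partners, with C5-C1 at 1.53 Å (bond order 0.94), C2-O3 at 1.62 Å (0.83). At 98% of that stretch the path is not yet at its end: the energy there lies 9.7 kcal/mol above the minimum at the product end of the path. The step comes with a reaction energy of -47.7 kcal/mol in electronic energy between the minima at the two ends of the path at B3LYP-D3(BJ)/def2-SVP in the gas phase. On the same geometries the more reliable ωB97M-V/def2-TZVP gives this step a reaction energy of -54.8 kcal/mol.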